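`CC(C)C(=O)[CH:1]=[CH2:9].C[C:7](=[O:2])[O:4][OH:3]`

C1 of the double bond between C1 and C9 carries a carbonyl group, whose carbon in turn bears an isopropyl group, and C9 is a methylene end. The partner is peracetic acid: O3 bears H3 and is joined to O4, and O4 is joined to C7, which carries the carbonyl oxygen O2 and a methyl group. The step as drawn is `CC(C)C(=O)[CH:1]=[CH2:9].C[C:7](=[O:2])[O:4][OH:3]>>CC(C)C(=O)[C@@H:1]1[CH2:9][O:3]1.C[C:7]([OH:2])=[O:4]`. As drawn, from left to right, this step is an epoxidation of an alkene by a peracid (the Prilezhaev reaction).

What stands on each side? The left side holds the ketone `C=CC(=O)C(C)C` and the peracid `CC(=O)OO`. The right side holds the ketone `CC(C)C(=O)[C@@H]1CO1`, whose ring has three members, two carbons and one oxygen, and acetic acid `CC(=O)O`.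

Which bonds are new, and which are gone? O3 passes from O4 to the two alkene carbons: O3-O4 breaks, C9-O3 forms and C1-O3 forms. H3 passes from O3 to O2: O3-H3 breaks and H3-O2 forms.

What becomes of the remaining bonds at the reacting atoms? C9-C1 drops to a single bond. At C7, C7-O2 drops to a single bond and O4-C7 rises to a double bond. The right side draws C1 as a stereocentre, with one configuration.

The comparison is of electronic energies in the gas phase; the geometries come from B3LYP-D3(BJ)/def2-SVP and stay the same at both levels; by reaction energy is meant the difference between the separate, relaxed molecules of the two sides. The reaction energy of this step is -46.1 kcal/mol at B3LYP-D3(BJ)/def2-SVP, -48.4 kcal/mol at ωB97M-V/def2-TZVP, a shift of -2.3 kcal/mol. Within the class, over 503 counted steps, the median shift is -2.0 kcal/mol and eight of ten fall between -2.8 kcal/mol and -1.4 kcal/mol; this step, one of those counted, lies inside that span. On a further step of the class, the estimate of the reaction energy at ωB97M-V/def2-TZVP is the value at B3LYP-D3(BJ)/def2-SVP less 2.0 kcal/mol, usually to within 0.8 kcal/mol, that span's farthest reach from its median; what the margin covers is the shift's spread among the counted steps, not the error of either level. On this step: -46.1 kcal/mol less 2.0 kcal/mol gives -48.1 kcal/mol; the calculation at ωB97M-V/def2-TZVP has -48.4 kcal/mol, a gap of 0.3 kcal/mol, inside the margin.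

How often such an estimate holds was counted on some computed cases of the class; for further cases it may hold less often.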